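`C/[CH:9]=[N:2]\[C:7](C)=[C:8](/C)N`

Methyl groups sit on C9, C7 and C8, and an amino group sits on C8 as well, in the step `C/[CH:9]=[N:2]\[C:7](C)=[C:8](/C)N>>C[CH:9]1[N:2]=[C:7](C)[C:8]1(C)N`. The class of this step gathers steps that start from one molecule, drawn from a public data set and recomputed at one level, in each of which, as here, a carbon-carbon bond forms, a carbon-nitrogen single bond becomes a double bond, a carbon-carbon double bond becomes a single bond and a carbon-nitrogen double bond becomes a single bond. The class takes in which changing bonds share an atom and leaves out all else in a structure; in size the members go up to 10 non-hydrogen atoms. The reactant is an open chain in which C9, N2, C7 and C8 stand in a row, with C9-N2 and C7-C8 drawn as double bonds and C7-N2 as the single bond between them. C9 bears one hydrogen, while N2, C7 and C8 bear none. No atom carries a formal charge in either structure, and reactant and product are isomers: no atom enters or leaves. C8-C9 forms between the two ends of the chain, and at the saddle point the reacting atoms form a ring of four atoms. C7-C8 drops to a single bond, C7-N2 rises to a double bond and C9-N2 drops to a single bond. The product is a four-membered ring closed by the new C8-C9 bond, with C7-N2 as its one double bond. C8 now bears its methyl and amino groups beside C7 and C9, and C9 bears its hydrogen and methyl group beside N2 and C8. One level throughout, B3LYP-D3(BJ)/def2-SVP, gas phase, geometries and harmonic frequencies included; in this class one molecule passes through the saddle point; each barrier is taken from the minimum at the reactant end of the path. The zero-point energy is the vibrational energy left at absolute zero; the saddle point's share less the starting point's is added to the electronic barrier. The electronic barrier of this step, 37.0 kcal/mol, becomes 35.9 kcal/mol with zero-point energy: the correction amounts to -1.1 kcal/mol. In the 190 steps counted for this class the median correction is -0.9 kcal/mol, four in five from -1.7 kcal/mol to -0.4 kcal/mol; this step's correction lies inside that range. With only the electronic barrier of a further step in hand: take off 0.9 kcal/mol, keep 0.8 kcal/mol as margin; at least four of five counted steps lay inside. 37.0 kcal/mol less 0.9 kcal/mol leaves 36.1 kcal/mol; computed: 35.9 kcal/mol; the gap, 0.2 kcal/mol, lies inside the margin.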